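Where between its two ends does the saddle point of this step lie? I start from the drawing, `COC(=O)C[N+:9]([BH3-:5])=[CH2:8]>>COC(=O)C[N:9]([BH2:5])[CH3:8]`. The step drawn here, read from left to right, is a hydride shift from boron to carbon in the Lewis adduct of a borane and an imine. The step starts from the Lewis adduct of the borane and the imine, and the B-N bond stays; the saddle point and the path are computed here for that adduct alone, in the gas phase.

I read the left side atom by atom. N9 carries the formal positive charge and B5 the formal negative charge. B5 holds three hydrogens, and H5 is one of them. C8 is a methylene end, joined to N9 by a double bond. N9 also bears a methylene carbon, and that carbon carries the ester group. On the right side both formal charges are gone. The former H5 now stands on C8, and C8 has become a methyl group. That gives me the bond changes. H5-C8 forms. B5-H5 breaks. C8-N9 drops to a single bond. B5-N9 is drawn single on both sides.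

Now I set my questions. How long are the two bonds of the moving hydrogen at the saddle point? What happens at N9 meanwhile? I take the geometry now. The optimised saddle point has lengths of 2.05 Å for H5-C8 and 1.25 Å for B5-H5 at the transition state. For scale, I put a B5-H5 distance of 1.22 Å at the reactant end of the path next to an H5-C8 distance of 1.10 Å at the product end of the path.

Next, how far has each bond come? By bond order is meant the Wiberg bond order in the IAO basis, by charge the IAO charge, at B3LYP-D3(BJ)/def2-SVP. H5-C8 has made 8% of its change in bond order at the transition state, and B5-H5 has made 14% of its change in bond order. The two forming and breaking bonds have made 11% of their change in bond order on average.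

I turn to the bonds at N9. There I find a bond order of 1.54 for C8-N9 and a bond order of 0.64 for B5-N9.

Now the charges on the atoms that H5 leaves and reaches. For B5, I place -0.35 e on B5 at the reactant end of the path beside -0.28 e on B5 at the transition state. For C8, I place -0.06 e on C8 at the reactant end of the path beside 0.03 e on C8 at the transition state.

Where, then, does the saddle point lie? The transition state is early. Does the path pause anywhere? The path runs in one stage.

Only now do I ask for the height. The setting, unless another is named: electronic energy, ωB97M-V/def2-TZVP//B3LYP-D3(BJ)/def2-SVP, the gas phase, with a barrier measured from the reactant at its lowest located minimum. The climb comes out as a 26.1 kcal/mol barrier at ωB97M-V/def2-TZVP//B3LYP-D3(BJ)/def2-SVP in the gas phase, in electronic energy, above the reactant at its lowest located minimum. Where does the step end? It ends with a reaction energy of -32.1 kcal/mol at ωB97M-V/def2-TZVP//B3LYP-D3(BJ)/def2-SVP in the gas phase, in electronic energy, between the reactant and the product, each at its lowest located minimum.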